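The question is which bonds the step `O=[C:4]1[O:11][C@H:3]2[CH:8]=[CH:2][C@:7]1(C(F)(F)F)[C:9](C1CC1)=[CH:1]2>>O=[C:4]=[O:11].FC(F)(F)[c:7]1[cH:2][cH:8][cH:3][cH:1][c:9]1C1CC1` breaks and which it changes, and between which labelled atoms.

C7 carries the trifluoromethyl group, and its neighbours are the carbonyl carbon C4, the alkene carbon C2 and C9, which carries the cyclopropyl group. C3 carries one hydrogen and is joined to the ring oxygen O11, to C8 and to C1. As drawn, from left to right, this step is a retro-Diels-Alder loss of carbon dioxide from the bicyclic adduct of a 2-pyrone and an alkyne.

The reactant is a bicyclic lactone with C3 and C7 as its bridgeheads. Three bridges link them: C8 and C2, joined by a double bond; C1 and C9, joined by a double bond; and O11 and C4, joined by a single bond. On the right stand two molecules. One is carbon dioxide, made of C4, O11 and the carbonyl oxygen. The other is a benzene ring of the carbons C7, C2, C8, C3, C1 and C9, with its two substituents on the neighbouring atoms C7 and C9.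

Two bonds are gone on the product side: C7-C4 and C3-O11. No pair of atoms that stands apart in the reactant is bonded in the products. O11-C4 rises to a double bond. C7-C2, C7-C9, C8-C3 and C3-C1 gain double-bond character: each is drawn single on the left and is a ring bond of the benzene ring on the right. C2-C8 and C9-C1, drawn double on the left, are ring bonds of that benzene ring on the right. C3 and C7 each have three bonded neighbours on the right, where each has four on the left.

By reaction energy is meant the difference between the separate, relaxed molecules of the two sides; the geometries come from B3LYP-D3(BJ)/def2-SVP and stay the same at both levels; the energies are electronic, in the gas phase. The reaction energy of this step is -54.5 kcal/mol at B3LYP/def2-SVP, -48.0 kcal/mol at B3LYP-D3(BJ)/def2-SVP: the reaction energy shifts by +6.5 kcal/mol. For this class (367 counted steps), shifts run from +5.4 kcal/mol to +6.4 kcal/mol in eight cases of ten, with a median of +5.7 kcal/mol; this step, one of those counted, lies over that span. Given a further step of the class, the reaction energy at B3LYP-D3(BJ)/def2-SVP is estimated as the one at B3LYP/def2-SVP plus 5.7 kcal/mol, give or take 0.7 kcal/mol, as far as that span reaches from the median; that margin is on the change of level alone. This step by the rule: -54.5 kcal/mol plus 5.7 kcal/mol comes to -48.8 kcal/mol; the calculation at B3LYP-D3(BJ)/def2-SVP has -48.0 kcal/mol; the difference, 0.8 kcal/mol, is outside the margin.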